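`[CH:4]#[N+:3][NH-:8].CO[C:5]#[C:9]C`

Student: How far does the barrier of this cycloaddition depend on the level at which it is evaluated?

Tutor: Begin with the bonds. C4-C5 forms and N8-C9 forms; these are the two new bonds. The step is `[CH:4]#[N+:3][NH-:8].CO[C:5]#[C:9]C>>CO[c:5]1[cH:4][n:3][nH:8][c:9]1C`. One reactant, `[CH:4]#[N+:3][NH-:8]`, is a chain of three heavy atoms, with C4 at one end, N3 in the middle bearing the positive formal charge, and N8 at the other end bearing the negative one. The other reactant, `CO[C:5]#[C:9]C`, is an alkyne in which C5 carries the methoxy group and C9 carries the methyl group. C4 joins the methoxy-bearing carbon and N8 joins the methyl-bearing carbon, so a ring closes, and `CO[c:5]1[cH:4][n:3][nH:8][c:9]1C` is drawn as a ring of five atoms. At the saddle point the reacting atoms C4, N3, N8, C9 and C5 likewise form a ring of five atoms.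

Every structure along the path, the saddle point and the minima on both sides, was optimised at B3LYP-D3(BJ)/def2-SVP in the gas phase. The other levels are single points on those structures. Now your question can be put precisely. What does going from the geometry's own level to each other level do to the barrier? And how high is the barrier at each of them?

A convention comes before any energy: what follows is electronic energy at B3LYP-D3(BJ)/def2-SVP in the gas phase wherever nothing else is named, with each barrier counted from the complex of the two partners.

Take the shifts one level at a time, beginning with the change of basis set alone. Set against B3LYP-D3(BJ)/def2-SVP, B3LYP-D3(BJ)/6-31G(d)//B3LYP-D3(BJ)/def2-SVP lowers the barrier, counted from the complex of the two partners, by 2.0 kcal/mol, both in electronic energy in the gas phase. Next come the two levels of another family. Set against B3LYP-D3(BJ)/def2-SVP, M06-2X/6-311+G(d,p)//B3LYP-D3(BJ)/def2-SVP moves the barrier, counted from the complex of the two partners, by 0.7 kcal/mol, which counts as about the same, both in electronic energy in the gas phase. Set against B3LYP-D3(BJ)/def2-SVP, M06-2X/def2-TZVP//B3LYP-D3(BJ)/def2-SVP raises the barrier, counted from the complex of the two partners, by 1.8 kcal/mol, both in electronic energy in the gas phase. Then the remaining pair. Set against B3LYP-D3(BJ)/def2-SVP, ωB97X-D/6-311+G(d,p)//B3LYP-D3(BJ)/def2-SVP raises the barrier, counted from the complex of the two partners, by 1.5 kcal/mol, both in electronic energy in the gas phase. Set against B3LYP-D3(BJ)/def2-SVP, ωB97X-D/def2-TZVP//B3LYP-D3(BJ)/def2-SVP raises the barrier, counted from the complex of the two partners, by 2.4 kcal/mol, both in electronic energy in the gas phase.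

With the shifts told, the heights themselves can be set side by side in that order of levels: with the saddle point and the minima on both sides kept as optimised at B3LYP-D3(BJ)/def2-SVP, the barrier in electronic energy above the complex of the two partners in the gas phase comes to 14.2 kcal/mol at B3LYP-D3(BJ)/def2-SVP, 12.2 kcal/mol at B3LYP-D3(BJ)/6-31G(d), 14.9 kcal/mol at M06-2X/6-311+G(d,p), 16.0 kcal/mol at M06-2X/def2-TZVP, 15.7 kcal/mol at ωB97X-D/6-311+G(d,p) and 16.6 kcal/mol at ωB97X-D/def2-TZVP.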